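How high is the barrier of the step below at each of five levels of theory, and how far does each number lie from the one at the level of the geometry?

The reaction as drawn is `C/[C:3]([N:4]=[N+:5]=[N-:9])=[N:2]\c1ccc(C(F)F)cc1>>C[c:3]1[n:4][n:5][n:9][n:2]1-c1ccc(C(F)F)cc1`. On the left, C3 carries a methyl group and stands between two nitrogens: N2, doubly bonded to it, and N4, the inner end of the azide group. N2 bears an aromatic ring with a difluoromethyl group in the para position. The azide chain runs from N4 through N5 to N9; N5 has the formal positive charge and the terminal N9 the formal negative one. On the right, N9 is bonded to N2, so a ring of five atoms has closed: C3, N4, N5, N9 and N2. The methyl group and the aromatic ring keep their places.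

The step drawn here, read from left to right, is an azide-tetrazole ring closure.

The new bond is N2-N9. The saddle point and the minima on both sides were optimised at B3LYP-D3(BJ)/def2-SVP, and every other level named here is a single point on those geometries. What barrier does each level give? What reaction energy does each give? How far does each single point lie from the geometry's own level?

Unless something else is named, an energy here is an electronic energy at B3LYP-D3(BJ)/def2-SVP in the gas phase, and a barrier is counted from the reactant at its lowest located minimum. The geometry's own level gives a barrier of 14.9 kcal/mol in electronic energy above the reactant at its lowest located minimum at B3LYP-D3(BJ)/def2-SVP in the gas phase. The first of the single points yields a barrier of 13.2 kcal/mol in electronic energy above the reactant at its lowest located minimum at B3LYP-D3(BJ)/6-31G(d)//B3LYP-D3(BJ)/def2-SVP in the gas phase. The second comes to a barrier of 14.7 kcal/mol in electronic energy above the reactant at its lowest located minimum at B3LYP-D3(BJ)/def2-TZVP//B3LYP-D3(BJ)/def2-SVP in the gas phase. The third brings a barrier of 16.8 kcal/mol in electronic energy above the reactant at its lowest located minimum at M06-2X/6-31G(d)//B3LYP-D3(BJ)/def2-SVP in the gas phase. The fourth returns a barrier of 16.3 kcal/mol in electronic energy above the reactant at its lowest located minimum at ωB97X-D/def2-TZVP//B3LYP-D3(BJ)/def2-SVP in the gas phase.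

Now the two ends of the step, reactant and product. The geometry's own level gives a reaction energy of -10.9 kcal/mol in electronic energy between the separate, relaxed molecules of the two sides at B3LYP-D3(BJ)/def2-SVP in the gas phase. The first single point yields a reaction energy of -14.3 kcal/mol in electronic energy between the separate, relaxed molecules of the two sides at B3LYP-D3(BJ)/6-31G(d)//B3LYP-D3(BJ)/def2-SVP in the gas phase. The second comes to a reaction energy of -9.8 kcal/mol in electronic energy between the separate, relaxed molecules of the two sides at B3LYP-D3(BJ)/def2-TZVP//B3LYP-D3(BJ)/def2-SVP in the gas phase. The third brings a reaction energy of -18.4 kcal/mol in electronic energy between the separate, relaxed molecules of the two sides at M06-2X/6-31G(d)//B3LYP-D3(BJ)/def2-SVP in the gas phase. The fourth returns a reaction energy of -15.3 kcal/mol in electronic energy between the separate, relaxed molecules of the two sides at ωB97X-D/def2-TZVP//B3LYP-D3(BJ)/def2-SVP in the gas phase.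

That leaves the distance of each single point from the geometry's own level, taken for the barrier and in the same sequence. For the first, in electronic energy in the gas phase, the change from B3LYP-D3(BJ)/def2-SVP to B3LYP-D3(BJ)/6-31G(d)//B3LYP-D3(BJ)/def2-SVP lowers the barrier, counted from the reactant at its lowest located minimum, by 1.8 kcal/mol. For the second, in electronic energy in the gas phase, the change from B3LYP-D3(BJ)/def2-SVP to B3LYP-D3(BJ)/def2-TZVP//B3LYP-D3(BJ)/def2-SVP moves the barrier, counted from the reactant at its lowest located minimum, by 0.2 kcal/mol, which counts as about the same. For the third, in electronic energy in the gas phase, the change from B3LYP-D3(BJ)/def2-SVP to M06-2X/6-31G(d)//B3LYP-D3(BJ)/def2-SVP raises the barrier, counted from the reactant at its lowest located minimum, by 1.9 kcal/mol. For the fourth, in electronic energy in the gas phase, the change from B3LYP-D3(BJ)/def2-SVP to ωB97X-D/def2-TZVP//B3LYP-D3(BJ)/def2-SVP raises the barrier, counted from the reactant at its lowest located minimum, by 1.4 kcal/mol.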